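The structures come first: `O[CH:2]=[O:7].[H]/N=[C:4](/C)[O:3]C>>[H]/N=[C:4](/C)[O:7][CH:2](O)[O:3]C`. The forecaster thought of a four-centre exchange at once, with the carbonyl of one molecule inserted across a carbon-oxygen single bond of the other. Partner A is `[O:7]=[CH:2]O`, which bears C2 and O7, and partner B is `[H]/N=[C:4](/C)[O:3]C`, which bears O3 and C4. In partner B, C4 carries a methyl group, a doubly bonded nitrogen with its hydrogen, and O3, which in turn carries a methyl group of its own. In partner A, C2 carries a hydrogen, a hydroxyl group and the doubly bonded O7. In the product, O3 and its methyl group stand on C2, and O7 links C2 to C4. Reading the two sides of the arrow, the O3-C2 and C4-O7 bonds form, the C4-O3 bond breaks and the C2-O7 double bond drops to a single bond. The hydroxyl group on C2, the methyl group on C4 and the hydrogen on nitrogen all stay in place, so no proton moves. The reacting atoms C4, O7, C2 and O3 form a ring of four atoms at the transition state.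

The forecaster reasoned that this ring would be tight. It reasoned that the two partners would have to meet at a narrow angle, with the carbonyl double bond opening in the same motion. The forecaster argued that the nitrogen and O3 would activate C4 somewhat, but that this would leave the basic cost of the square arrangement in place. The forecaster expected a costly crossing with no catalytic partner at hand. For the geometry, C4-O3 should be stretched beyond a normal single bond. The forecaster argued that C4-O7 would be the shorter of the two, since the incoming carbonyl oxygen would be the better donor toward an electrophilic carbon. Bond breaking and bond making were expected to be about equally advanced, and the forecaster concluded that the transition state would be central.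

The calculation locates a saddle point with a single imaginary frequency of 590i cm-1. Along the path the bonds change in one stage. How high that saddle point stands is the next question. In what follows, barriers are counted from the complex of the two partners; unless something else is named they are given in electronic energy, in the gas phase, at ωB97M-V/def2-TZVP//B3LYP-D3(BJ)/def2-SVP. The calculation gives this step a barrier in electronic energy above the complex of the two partners at ωB97M-V/def2-TZVP//B3LYP-D3(BJ)/def2-SVP in the gas phase that comes to 62.0 kcal/mol. The blind forecast of 40.0 kcal/mol for the barrier in electronic energy above the complex of the two partners at ωB97M-V/def2-TZVP//B3LYP-D3(BJ)/def2-SVP in the gas phase came out 22.0 kcal/mol too low. The path as a whole carries an 8.5 kcal/mol reaction energy in electronic energy between the minima at the two ends of the path at ωB97M-V/def2-TZVP//B3LYP-D3(BJ)/def2-SVP in the gas phase.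

The geometry of the ring comes next, beginning with the bond that breaks. The optimised structures have a C4-O3 distance of 1.39 Å at the reactant end of the path and a C4-O3 distance of 1.79 Å at the transition state. The forecast of 1.98 Å for C4-O3 came out 0.19 Å too long. The bond that forms on C4 appears with a C4-O7 distance of 1.92 Å. On this contact, the forecast of 1.85 Å for C4-O7 came out 0.07 Å too short, which counts as a hit. But the guess that C4-O7 would be shorter than C4-O3 at the transition state did not hold. The product has a C4-O7 distance of 1.38 Å at the product end of the path. The other new bond, on C2, stands with an O3-C2 distance of 1.68 Å at the transition state and then an O3-C2 distance of 1.40 Å at the product end of the path. In the motion across the saddle point all three bonds take part: O3-C2 makes up 36% of the stretching of the three forming and breaking bonds in the imaginary mode, C4-O7 makes up 36% of the stretching of the three forming and breaking bonds in the imaginary mode and C4-O3 makes up 28% of the stretching of the three forming and breaking bonds in the imaginary mode.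

The electrons are the remaining question. For this description, by bond order is meant the Wiberg bond order in the IAO basis, by charge the IAO charge, at B3LYP-D3(BJ)/def2-SVP. Across the ring, partner A has taken up 0.14 e of charge at the transition state, and partner B has given up 0.14 e of charge at the transition state. The carbonyl oxygen of partner A appears as O7 with a charge of -0.45 e at the reactant end of the path and as O7 with a charge of -0.56 e at the transition state. Its carbon appears as C2 with a charge of 0.41 e at the reactant end of the path and as C2 with a charge of 0.46 e at the transition state. In partner B the two atoms of the breaking bond are C4 with a charge of 0.35 e at the reactant end of the path and C4 with a charge of 0.40 e at the transition state, and O3 with a charge of -0.34 e at the reactant end of the path and O3 with a charge of -0.37 e at the transition state.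

The bond orders complete the description of the saddle point, which has O3-C2 with a bond order of 0.54, C4-O7 with a bond order of 0.33 and C4-O3 with a bond order of 0.45. The former carbonyl bond stands as C2-O7 with a bond order of 1.29. Measured between the two ends of the path, O3-C2 stands at 57% of its change in bond order, C4-O7 stands at 33% of its change in bond order, and C4-O3 stands at 54% of its change in bond order. At the transition state, O3-C2 and C4-O3 are about equally far along, and at the transition state, C4-O3 is further along than C4-O7. The three forming and breaking bonds have made 48% of their change in bond order on average at the transition state, and the structure has a synchronicity of 0.84 at the transition state. The blind forecast that the transition state would be central holds: the transition state is central.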